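The bonds in question stand in the drawing: `CC(C)c1ccccc1-[n:1]1[n:7][n:3][c:2](C)[n:5]1>>CC(C)c1ccccc1[N-:1][N+:5]#[C:2]C.[N:3]#[N:7]`. C2-N3 and N1-N7 break, and no bond forms. As drawn, from left to right, this step is a loss of dinitrogen from a 2-substituted tetrazole to a nitrile imine.

What do the structures say about the atoms on either side of the arrow? The reactant `C[c:2]1[n:3][n:7][n:1](-c2ccccc2C(C)C)[n:5]1` is a five-membered ring of four nitrogen atoms and one carbon atom. N1 carries the aryl group with its isopropyl substituent, and C2 carries the methyl group. Each of the two breaking bonds lies in the ring, and the ring opens at two places. N3 and N7, neighbours in the ring, leave as dinitrogen, `N#N`. What remains is the open chain `C[C:2]#[N+:5][N-:1]c1ccccc1C(C)C`. The aryl group stays on N1, N1 stands next to N5, and N5 is joined to C2 by a triple bond. N1 bears a formal negative charge and N5 a formal positive one.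

That leaves three questions. How high is the saddle point between these structures, and from which zero is its height taken? How far does the number move when the geometries stay and the energy comes from another level? Where does the step end?

Take the height. For the energies, here the level is ωB97M-V/def2-TZVP//B3LYP-D3(BJ)/def2-SVP in the gas phase, energies are told in electronic energy and a barrier is measured from the reactant at its lowest located minimum, save where something else is named. The climb to the saddle point comes to a barrier of 45.1 kcal/mol at ωB97M-V/def2-TZVP//B3LYP-D3(BJ)/def2-SVP in the gas phase, in electronic energy, above the reactant at its lowest located minimum.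

And the zero? This step starts from one molecule. The path itself begins at a minimum, and that point is a starting point of its own. Counted from the minimum at the reactant end of the path, the calculation returns a barrier of 45.1 kcal/mol at ωB97M-V/def2-TZVP//B3LYP-D3(BJ)/def2-SVP in the gas phase, in electronic energy, above the minimum at the reactant end of the path.

What happens on the same geometries at other levels? Side by side, the barrier in electronic energy above the reactant at its lowest located minimum in the gas phase, always with the saddle point and the minima on both sides as optimised at B3LYP-D3(BJ)/def2-SVP, comes to 36.5 kcal/mol at B3LYP-D3(BJ)/def2-SVP, 43.0 kcal/mol at PBE0-D3(BJ)/def2-TZVP, 44.6 kcal/mol at ωB97X-D/6-311+G(d,p), 47.6 kcal/mol at ωB97X-D/def2-SVP and 45.1 kcal/mol at ωB97M-V/def2-TZVP.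

How far do three of these stand from the level of the geometries? Taking them in turn, with B3LYP-D3(BJ)/def2-SVP as the reference, PBE0-D3(BJ)/def2-TZVP//B3LYP-D3(BJ)/def2-SVP gives a barrier, counted from the reactant at its lowest located minimum, that is 6.5 kcal/mol higher, in electronic energy in the gas phase. Next, with B3LYP-D3(BJ)/def2-SVP as the reference, ωB97X-D/6-311+G(d,p)//B3LYP-D3(BJ)/def2-SVP gives a barrier, counted from the reactant at its lowest located minimum, that is 8.1 kcal/mol higher, in electronic energy in the gas phase. And with B3LYP-D3(BJ)/def2-SVP as the reference, ωB97X-D/def2-SVP//B3LYP-D3(BJ)/def2-SVP gives a barrier, counted from the reactant at its lowest located minimum, that is 11.1 kcal/mol higher, in electronic energy in the gas phase.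

Where does the step lead, once dinitrogen has left? The step ends with a reaction energy of 18.9 kcal/mol at ωB97M-V/def2-TZVP//B3LYP-D3(BJ)/def2-SVP in the gas phase, in electronic energy, between the minima at the two ends of the path. The calculation also gives a reaction energy of 16.2 kcal/mol at B3LYP-D3(BJ)/def2-SVP in the gas phase, in electronic energy, between the minima at the two ends of the path.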